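The reactant side as drawn is one open chain: a methyl-bearing carbon doubly bonded to a nitrogen that carries an amino group, joined through an NH nitrogen to a carbonyl carbon whose second oxygen carries another amino group. The labelled reaction is `C/[C:6](N[C:8](=O)[O:4]N)=[N:5]/N>>C[C@:6]1([N:5](N)[O:4]N)N[C:8]1=O`. As drawn, C8-C6 forms, O4-N5 forms and C8-O4 breaks, and the product holds a three-membered ring of two carbons and one nitrogen.

In the order reactant end of the path, transition state, product end, the bonds that change have these Wiberg orders (IAO basis, at B3LYP-D3(BJ)/def2-SVP): C8-C6 0.00, 0.84, 0.90; O4-N5 0.00, 0.36, 0.88; C8-O4 0.99, 0.42, 0.01; C6-N5 1.77, 1.00, 1.00. C8-C6 joins the carbonyl carbon to the methyl-bearing carbon, while O4-N5 links the aminooxy oxygen to the nitrogen of the former double bond; in the calculation, at the transition state C8-C6, which forms, has gone through 94% of its change in bond order, the most among the bonds that form or break, and O4-N5, which forms, through 41%, the least. A synchronicity of 1 would mean that the bonds that form or break (C8-C6, O4-N5 and C8-O4) have all gone through the same share of their change in bond order at the transition state; it is 0.77, and the bonds that only change their order are not counted in it.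

In e, and once more in the order reactant end of the path, transition state, product end, the labelled atoms bear these IAO charges, at B3LYP-D3(BJ)/def2-SVP: C8 0.56, 0.47, 0.45; O4 -0.28, -0.35, -0.29; N5 -0.18, -0.04, 0.01; C6 0.17, 0.13, 0.16. N5 is the nitrogen drawn doubly bonded to C6 in the reactant, with an amino group as its other neighbour, and the largest shift toward positive charge among the labelled atoms on the way to the transition state is N5's: 0.14 e. Of the whole shift in charge on the labelled atoms the larger part lies before the transition state. Reactant end of the path, transition state, product end: in that order, the sum of the Wiberg orders of the changing bonds that end at one atom: N5 (O4-N5 and C6-N5): 1.77, 1.36, 1.88, the transition state's the lowest of the three. The reacting atoms C8, O4, N5 and C6 form a ring of four atoms at the transition state, for which the calculation gives a barrier of 99.5 kcal/mol in electronic energy above the minimum at the reactant end of the path at ωB97M-V/def2-TZVP//B3LYP-D3(BJ)/def2-SVP in the gas phase.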